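The groups at the reacting atoms can be read off the reaction as drawn, `C[C:5]#[N+:2][CH2-:9].CS[CH:8]=[CH2:4]>>CS[C@@H:8]1[CH2:9][N:2]=[C:5](C)[CH2:4]1`. As drawn, from left to right, this step is a 1,3-dipolar cycloaddition of a nitrile ylide to an alkene.

The ylide is a chain of three reacting atoms, C5, N2 and C9, with a methyl group on C5 at one end and two hydrogens on C9 at the other. C5 is joined to N2 by a triple bond and carries no hydrogen. N2 stands between its two carbon neighbours, bears no substituent of its own and carries the formal positive charge. C9 is a methylene end, joined to N2 by a single bond as drawn, and carries the formal negative charge. The two atoms of the ylide that take up new bonds are therefore C5 and C9, the termini of the chain. The alkene offers C8 and C4, joined by a double bond. C8 bears one hydrogen and a sulfur atom, and that sulfur carries a methyl group. C4 is a methylene end with two hydrogens and no other group. Two bonds form, C5-C4 and C9-C8, and C4-C8 drops to a single bond. New in the product is a five-membered ring of C8, C9, N2, C5 and C4, with a double bond between N2 and C5. In this ring C8 bears the sulfur group and one hydrogen, C5 bears the methyl group, and C4 and C9 are methylene groups.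

On geometries from B3LYP-D3(BJ)/def2-SVP throughout: electronic energies in the gas phase, with barriers from the separated molecules. The barrier of this step: 5.8 kcal/mol at B3LYP-D3(BJ)/def2-SVP; 8.8 kcal/mol at ωB97M-V/def2-TZVP; the move, +3.0 kcal/mol. Its class, 102 steps computed alike, has a median of +2.7 kcal/mol for that change, with eight of ten from +2.2 kcal/mol to +3.2 kcal/mol: this step lies inside that span. What to allow for on a next step of this class computed alike: 0.5 kcal/mol around the barrier at B3LYP-D3(BJ)/def2-SVP with the class's median added, as in eight of ten or more of these steps. For this step the sum is 8.5 kcal/mol and the barrier at ωB97M-V/def2-TZVP 8.8 kcal/mol: 0.3 kcal/mol apart, within the allowance.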